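Look first at what sits on the reacting atoms. The nitrile oxide `C=C[C:1]#[N+:7][O-:2]` stays the same throughout: a vinyl group hangs on C1, C1 is joined to N7, and N7 carries O2. The partner is a terminal alkyne, here `[CH:8]#[C:5]C(C)(C)C`, with a plain hydrogen on C8 and the varying group on C5. The tert-butyl member, drawn with its labels, is `C=C[C:1]#[N+:7][O-:2].CC(C)(C)[C:5]#[CH:8]>>C=C[c:1]1[n:7][o:2][c:5](C(C)(C)C)[cH:8]1`. The other three partners are `C#CB(OC)OC` for the dimethoxyboryl member, `C#COC` for the methoxy member and `C#CCOC` for the methoxymethyl member.

All four reactions draw the same way. Two bonds form, C1-C8 and O2-C5, and the reacting atoms make a ring of five atoms at the transition state. The product is a five-membered ring with the vinyl group on C1 and the varying group on C5, as in `C=C[c:1]1[cH:8][c:5](C(C)(C)C)[o:2][n:7]1`. The group that varies is bonded to the very carbon that O2 has to reach, and C8 at the other end of the triple bond carries only its hydrogen.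

By the atom attached to C5, the members fall into three sorts. In the tert-butyl and methoxymethyl members it is a saturated carbon: the tert-butyl carbon carries three methyl groups, and the methoxymethyl carbon carries two hydrogens and the methoxy oxygen. In the dimethoxyboryl member it is boron, which carries two methoxy groups. In the methoxy member it is oxygen, which carries one methyl group.

What would a chemist guess from those drawings alone? The forecaster reasoned that nitrile oxides should react readily with strongly electron-poor and strongly electron-rich partners alike, and that plain alkyl alkynes should lag behind both. The forecaster expected the empty orbital on boron to make the dimethoxyboryl alkyne the most electrophilic partner and expected the lowest barrier there. The forecaster thought that the methoxy group would push electrons into the triple bond strongly enough to give the second lowest barrier. The forecaster judged that a saturated carbon would insulate the methoxymethyl group from the triple bond, and that this member would come third. The tert-butyl group was thought to be electronically close to that, but the forecaster argued that its three methyl groups would stand in the way of O2 at C5 and give the highest barrier of the four.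

First the footing for every energy below: energies are given in electronic energy at ωB97M-V/def2-TZVP//B3LYP-D3(BJ)/def2-SVP in the gas phase and a barrier is counted from the separated molecules, unless something else is named. On the barriers of these four alkynes, the blind forecast that the barriers would rise in the order the dimethoxyboryl member, the methoxy member, the methoxymethyl member and the tert-butyl member holds as far as the calculation tells them apart: in rising order of the barrier in electronic energy above the separated molecules at ωB97M-V/def2-TZVP//B3LYP-D3(BJ)/def2-SVP in the gas phase: the dimethoxyboryl member, 12.3 kcal/mol; the methoxymethyl member, 13.8 kcal/mol, and the tert-butyl member, 14.0 kcal/mol, and the methoxy member, 14.2 kcal/mol, about the same. All four sit within a range of 1.9 kcal/mol between the lowest and the highest value of the barrier in electronic energy above the separated molecules at ωB97M-V/def2-TZVP//B3LYP-D3(BJ)/def2-SVP in the gas phase in the series.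

Next question for a bench chemist: what about the reaction energy? In rising order of the reaction energy in electronic energy between the separate, relaxed molecules of the two sides at ωB97M-V/def2-TZVP//B3LYP-D3(BJ)/def2-SVP in the gas phase: the methoxy member, -95.0 kcal/mol; the tert-butyl member, -86.5 kcal/mol, and the methoxymethyl member, -86.2 kcal/mol, about the same; the dimethoxyboryl member, -80.8 kcal/mol.

Now the saddle points themselves, and how far apart the reacting atoms still stand. With carbon on C5, the optimised structures have 2.20 Å for C1-C8 and 2.50 Å for O2-C5 at the transition state of the tert-butyl member, and 2.20 Å for C1-C8 and 2.41 Å for O2-C5 at the transition state of the methoxymethyl member. With boron or oxygen on C5, the structures have 2.15 Å for C1-C8 and 2.53 Å for O2-C5 at the transition state of the dimethoxyboryl member, and 2.17 Å for C1-C8 and 2.70 Å for O2-C5 at the transition state of the methoxy member.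

Distances are one ruler and bond order is the other, and here by bond order is meant the Wiberg bond order in the IAO basis, at B3LYP-D3(BJ)/def2-SVP. C1-C8 stands at 22% of its change in bond order at the transition state of the tert-butyl member, and O2-C5 stands at 14% of its change in bond order. Turning to boron, C1-C8 stands at 24% of its change in bond order at the transition state of the dimethoxyboryl member, and O2-C5 stands at 13% of its change in bond order. With oxygen on C5, C1-C8 stands at 22% of its change in bond order at the transition state of the methoxy member, and O2-C5 stands at 11% of its change in bond order. Back with a saturated carbon on C5, C1-C8 stands at 22% of its change in bond order at the transition state of the methoxymethyl member, and O2-C5 stands at 15% of its change in bond order. Across the series, the transition state is early in all four members.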